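`N[C:9](=O)[N:6](O)[C:5](O)=[O:3]`

How far is the barrier of this step corrected, and what margin should I keep on a further step of its kind?

Begin with the ring of four reacting atoms at the saddle point, C9, N6, C5 and O3, in this reaction: `N[C:9](=O)[N:6](O)[C:5](O)=[O:3]>>N[C:9](=O)[O:3]/[C:5](O)=[N:6]/O`. The steps of one class all share one pattern of changing bonds between the same elements; in this step a carbon-oxygen bond forms, a carbon-nitrogen bond breaks, a carbon-nitrogen single bond becomes a double bond and a carbon-oxygen double bond becomes a single bond; the members are steps that start from one molecule, taken from two public data sets and computed anew. Membership goes by the changing bonds and by which of them share an atom, not by what else the molecule bears; the largest member has 10 non-hydrogen atoms.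

The reactant is an open chain with N6 at its centre. N6 carries a hydroxyl group and two carbonyl carbons, C9 and C5. C9 bears an amino group and a doubly bonded oxygen. C5 bears a hydroxyl group and the doubly bonded oxygen O3. Along the chain, O3 stands two bonds from N6 and three bonds from C9. C9-O3 forms, and N6-C9 breaks. N6-C5 rises to a double bond, and C5-O3 drops to a single bond. The product is an open chain as well, with O3 as a new oxygen bridge between C9 and C5. C9 now bears the amino group, its carbonyl oxygen and O3; C5 bears O3, a hydroxyl group and the double bond to N6; N6 bears its hydroxyl group and that double bond.

One level throughout, B3LYP-D3(BJ)/def2-SVP, gas phase, geometries and harmonic frequencies included; in this class one molecule passes through the saddle point; each barrier is taken from the minimum at the reactant end of the path. To the electronic barrier is added the change in zero-point energy, the energy that a molecule's vibrations keep even at absolute zero. This step has an electronic barrier of 56.8 kcal/mol; with zero-point energy it stands at 54.7 kcal/mol: a correction of -2.1 kcal/mol. In the 111 steps counted for this class the median correction is -2.5 kcal/mol, four in five from -2.8 kcal/mol to -1.6 kcal/mol; this step's correction lies inside that range. To estimate a further step of this class, take 2.5 kcal/mol off its electronic barrier and expect to be within 0.9 kcal/mol, as for at least four in five counted steps. On this step the rule predicts 54.3 kcal/mol, the calculation finds 54.7 kcal/mol, 0.4 kcal/mol away, inside the margin.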